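All four paths start from the same two molecules, the diene `C/[CH:1]=[CH:6]/[CH:5]=[CH2:9]` and the amide `NC(=O)[CH:8]=[CH2:3]`. In the diene, C1 carries the methyl group, C9 is the methylene end, and C6 and C5 lie between them. In the amide, C8 carries the amide group and C3 is the methylene end. Every path joins the two ends of the diene to the two carbons of the amide's double bond, and two new carbon-carbon bonds form. C5-C6 rises to a double bond, while C9-C5, C6-C1 and C3-C8 each drop to a single bond. At each transition state the reacting atoms form a ring of six atoms, and the amide's carbonyl group is s-cis to the C3-C8 double bond on all four paths.

The paths part in two ways. The first is which ends join. On the two ortho paths, C9-C3 and C1-C8 form, and the product carries its methyl and amide groups on neighbouring ring carbons, as in `C[C@@H:1]1[CH:6]=[CH:5][CH2:9][CH2:3][C@@H:8]1C(N)=O`. On the two meta paths, C9-C8 and C1-C3 form, and C3 stands between the two substituted ring carbons, as in `C[C@H]1C=CC[C@@H](C(N)=O)C1`. The second is the name of the approach, endo or exo, and each pair of bonds comes in both forms. The ortho products are `C[C@@H]1C=CCC[C@@H]1C(N)=O` by the endo path and `C[C@@H]1C=CCC[C@H]1C(N)=O` by the exo path. The meta products are `C[C@H]1C=CC[C@@H](C(N)=O)C1` by the endo path and `C[C@@H]1C=CC[C@@H](C(N)=O)C1` by the exo path.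

Three questions are open. How far have the new bonds come at each transition state? How high is each barrier? Do the two new bonds keep pace with each other?

For what follows, the charges are IAO charges and the bond orders are of Wiberg's kind, in the IAO basis, at B3LYP-D3(BJ)/def2-SVP. Bond formation is the place to begin: the two forming bonds have made 36% of their change in bond order on average at the transition state of the endo ortho path, and the two forming bonds have made 35% of their change in bond order on average at the transition state of the endo meta path. On the exo side, the two forming bonds have made 36% of their change in bond order on average at the transition state of the exo meta path, and the two forming bonds have made 36% of their change in bond order on average at the transition state of the exo ortho path. As for the place of these structures along the way, the transition state is early in all four paths.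

How high do these four structures stand? Barriers are counted from the separated molecules; unless something else is named they are given in electronic energy, in the gas phase, at ωB97M-V/def2-TZVP//B3LYP-D3(BJ)/def2-SVP. The endo closure that makes C1-C8 comes to a barrier on the endo ortho path of 17.4 kcal/mol in electronic energy above the separated molecules at ωB97M-V/def2-TZVP//B3LYP-D3(BJ)/def2-SVP in the gas phase. Its meta counterpart shows a barrier on the endo meta path of 18.1 kcal/mol in electronic energy above the separated molecules at ωB97M-V/def2-TZVP//B3LYP-D3(BJ)/def2-SVP in the gas phase. On the exo side, the meta closure has a barrier on the exo meta path of 17.5 kcal/mol in electronic energy above the separated molecules at ωB97M-V/def2-TZVP//B3LYP-D3(BJ)/def2-SVP in the gas phase. The exo closure that makes C1-C8 comes to a barrier on the exo ortho path of 16.7 kcal/mol in electronic energy above the separated molecules at ωB97M-V/def2-TZVP//B3LYP-D3(BJ)/def2-SVP in the gas phase.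

Now the two ortho paths side by side: the barrier in electronic energy above the separated molecules at ωB97M-V/def2-TZVP//B3LYP-D3(BJ)/def2-SVP in the gas phase of the endo ortho path and that of the exo ortho path lie 0.7 kcal/mol apart, which counts as about the same. The exo ortho path and the endo ortho path lie too close to name a winner. Within the meta pair, the barrier in electronic energy above the separated molecules at ωB97M-V/def2-TZVP//B3LYP-D3(BJ)/def2-SVP in the gas phase on the exo meta path, 17.5 kcal/mol, and that on the endo meta path, 18.1 kcal/mol, are about the same. The series as a whole has a range of 1.4 kcal/mol between the lowest and the highest value of the barrier in electronic energy above the separated molecules at ωB97M-V/def2-TZVP//B3LYP-D3(BJ)/def2-SVP in the gas phase in the series.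

What of the balance between the two new bonds? Set side by side, the four structures run in rising order of the synchronicity at the transition state: the exo ortho path, 0.73, and the endo ortho path, 0.75, about the same; the endo meta path, 0.86, and the exo meta path, 0.86, about the same. For one path the two bonds can be told apart: at the transition state of the exo ortho path, C1-C8 is less advanced than C9-C3.

The charges at C3 and C8 can be compared across the ortho pair. The exo ortho structure carries C3 with a charge of -0.23 e at the transition state of the exo ortho path and C8 with a charge of -0.23 e. The endo ortho structure carries C3 with a charge of -0.24 e at the transition state of the endo ortho path and C8 with a charge of -0.21 e.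

And how does the ortho pair look with the functional used for the geometries? The exo path then has a barrier on the exo ortho path of 9.4 kcal/mol in electronic energy above the separated molecules at B3LYP-D3(BJ)/def2-SVP in the gas phase. The endo path has a barrier on the endo ortho path of 10.5 kcal/mol in electronic energy above the separated molecules at B3LYP-D3(BJ)/def2-SVP in the gas phase.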